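`CNC(=O)/[CH:2]=[CH:3]/[CH:1]=[CH:4]/COC[CH:5]=[CH2:9]`

In this case the groups around the reacting atoms can be read straight from the drawing. C2 carries the amide group, a carbonyl whose nitrogen bears a methyl group. C4 carries a methylene group, which leads through the ether oxygen and a second methylene group to C5. C9 is the terminal methylene of the alkene C5-C9. C3 and C1 bear one hydrogen each.

The step as drawn is `CNC(=O)/[CH:2]=[CH:3]/[CH:1]=[CH:4]/COC[CH:5]=[CH2:9]>>CNC(=O)[C@H:2]1[CH2:9][C@H:5]2COC[C@H:4]2[CH:1]=[CH:3]1`.

The step drawn here, read from left to right, is an intramolecular Diels-Alder reaction.

Two bonds form, C4-C5 and C2-C9. C1-C3 gains double-bond character, while C4-C1, C3-C2 and C5-C9 each drop to a single bond. The product as drawn holds a six-membered carbon ring fused to a five-membered ring that contains the ether oxygen.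

From these structures the forecaster reasoned that the amide-bearing diene and the unactivated alkene would offer a modest orbital match. It reasoned that the short tether would add a cost of its own to the climb. The forecaster expected the barrier to carry both costs. The forecaster argued that the tether would hold C5 close to C4, so that C4-C5 should form first. It expected C2-C9 to come later, and that spread would give a path in two stages. The forecaster pictured the transition state as central.

Throughout this discussion, unless something else is named, an energy here is an electronic energy at B3LYP-D3(BJ)/def2-SVP in the gas phase and a barrier is counted from the minimum at the reactant end of the path. By bond order is meant the Wiberg bond order in the IAO basis, by charge the IAO charge.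

In the calculation, the two contacts to watch are C4-C5 and C2-C9: at 3% of the stretch of the path in which the bonds change, the electronic energy at B3LYP-D3(BJ)/def2-SVP in the gas phase is 7.8 kcal/mol above the minimum at the reactant end of the path, with C4-C5 at 2.67 Å (bond order 0.06), C2-C9 at 2.68 Å (0.06).

Where does the transition state lie? The transition state lies at 46% of the stretch of the path in which the bonds change. The blind forecast that the transition state would be central does not hold: the two forming bonds have made 36% of their change in bond order at the transition state, on average: by that measure (under 40% early, over 60% late) it is early; where it lies on the way, in per cent of the stretch, is another measure.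

The height of this saddle point is given as a barrier of 21.6 kcal/mol above the minimum at the reactant end of the path, in electronic energy at ωB97M-V/def2-TZVP//B3LYP-D3(BJ)/def2-SVP in the gas phase, beside a barrier of 16.8 kcal/mol above the minimum at the reactant end of the path, in electronic energy at B3LYP-D3(BJ)/def2-SVP in the gas phase. The blind forecast of 30.0 kcal/mol for the barrier in electronic energy above the minimum at the reactant end of the path at B3LYP-D3(BJ)/def2-SVP in the gas phase came out 13.2 kcal/mol too high.

And do the two forming bonds change one after the other, or in concert? The blind forecast that C4-C5 would change before C2-C9 along the path does not hold: along the path C2-C9 and C4-C5 change together. In the computed path, C4-C5 is half changed at 55% of the stretch of the path in which the bonds change, and C2-C9 is half changed at 54% of that stretch. The blind forecast that the path would run in two stages does not hold: the path has a single stage.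

Then C4-C5 and C2-C9 are the bonds to read again: at 74% of the stretch of the path in which the bonds change, the electronic energy at B3LYP-D3(BJ)/def2-SVP in the gas phase is 1.9 kcal/mol above the minimum at the reactant end of the path, with C4-C5 at 1.93 Å (bond order 0.76), C2-C9 at 1.93 Å (0.78).

The path goes on beyond the point at 74% of that stretch: the energy there is still 37.7 kcal/mol above the minimum at the product end of the path.

The step has a reaction energy of -35.8 kcal/mol between the minima at the two ends of the path, in electronic energy at B3LYP-D3(BJ)/def2-SVP in the gas phase.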